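`c1cn([C@H](c2cn([cH:8][cH:2]2)-c2ccc(cc2)F)c2ccc(cc2)F)cn1.[CH3:3]`

What bonds change in this step, and how high is its barrier?

Begin with C2-C3 and C2-C8 in the reaction as drawn: `c1cn([C@H](c2cn([cH:8][cH:2]2)-c2ccc(cc2)F)c2ccc(cc2)F)cn1.[CH3:3]>>c1(F)ccc(cc1)N1C=C([C@@H](n2cncc2)c2ccc(F)cc2)[C@H:2]([CH:8]1)[CH3:3]`. C2-C3 is the new bond: C3 is the carbon of the methyl radical, and C2 is a ring carbon of the substrate. No bond breaks as drawn. C2-C8 becomes single.

What happens here is an addition of a small carbon radical to a ring carbon of a five-membered aromatic ring.

Now look at the neighbours. C2 bears one hydrogen and sits between C8 and the ring carbon that carries the side chain, a carbon with a fluorophenyl group and an imidazole ring on it. C8 bears one hydrogen and is bonded to the ring nitrogen, which carries another fluorophenyl group. In the product, C2 holds the methyl group and its hydrogen, and the unpaired electron is drawn on C8.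

That leaves some open questions. How near does C3 stand to C2 at the saddle? Where does C2-C8 stand between its values on the two sides? How high is the barrier?

The new bond shows C2-C3 at 2.13 Å in the transition state and a C2-C3 distance of 1.53 Å at the end of the path. The ring bond shows C2-C8 measuring 1.37 Å at the start of the path, a C2-C8 distance of 1.40 Å at the saddle and a C2-C8 distance of 1.50 Å in the path's last minimum.

Now for the energies: the measure is gas-phase electronic energy, from the separate molecules. The energies and structures were taken from OrbMol v2, which is a neural network potential. The step has a barrier that comes to 12.1 kcal/mol. One starting conformer underlies the barrier.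

And how do the two sides compare? The step carries a reaction energy that comes to -14.0 kcal/mol between the separated, relaxed molecules of both sides. The potential imitates ωB97M-V with def2-TZVPD. A shift fitted to DFT on like steps raised the energy of the separated reactants by four tenths of a kcal/mol.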